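Methyl member: `Cc1cccc[c:4]1[O:5]/[C:8](C)=[N:7]/C>>Cc1cccc[c:4]1[N:7](C)[C:8](C)=[O:5]`. Fluoro member: `C/[N:7]=[C:8](\C)[O:5][c:4]1ccccc1F>>C[N:7]([C:8](C)=[O:5])[c:4]1ccccc1F`. Taken from left to right as drawn, the one reaction is a Chapman rearrangement and so is the other.

The single change between the two reactions is one group on the benzene ring: the methyl member has a methyl group there, the fluoro member a fluorine atom. On the left-hand side of each reaction stands one molecule, with the ring joined through O5 to C8; C8 carries a methyl group and a double bond to N7, and N7 carries a methyl group. On the right-hand side stands one molecule too, an amide: the ring is joined directly to N7, N7 is joined to C8, and C8 is the carbonyl carbon, with O5 as its oxygen. The bond changes are the same for both members. C4-N7 forms, a bond the left-hand side lacks. C4-O5 breaks. O5-C8 rises to a double bond, and C8-N7 drops to a single bond. C4 bears O5 on the left-hand side and N7 on the right-hand side. The changed group stands on the ring carbon bonded directly to C4, so on both sides it is next to an atom whose bonds change, with O5, N7 and C8 further off.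

The structures of reactants and products were optimised once, in the gas phase, and both media use them; two reaction energies within 1.0 kcal/mol of each other are too close to call; otherwise the more negative one is named as the lower; what is compared throughout is the electronic reaction energy at B3LYP-D3(BJ)/def2-SVP; both reaction energies are defined alike: the difference between the reactant and the product, each at its lowest located minimum, with the left-hand side subtracted. For the reaction energy in the gas phase the calculation returns -20.8 kcal/mol for the methyl member and -21.9 kcal/mol for the fluoro member, so that the fluoro member lies 1.1 kcal/mol lower. Taken in a conductor-like polarizable continuum model of toluene, the reaction energy is -21.5 kcal/mol in the methyl member's case and -22.6 kcal/mol in the fluoro member's: the fluoro member is lower in reaction energy by 1.1 kcal/mol. On paper, the fluoro member's reaction forwards and the methyl member's backwards add up to an exchange, whose energy is the fluoro member's reaction energy less the methyl member's. From the gas phase to the conductor-like model of toluene, -0.7 kcal/mol is the shift of the methyl member's reaction energy and -0.7 kcal/mol that of the fluoro member's: the difference stays at -1.1 kcal/mol, the same to the tenth. Within the class (178 counted pairs from 132 reactions), one reaction energy shifts by 0.7 kcal/mol and a pair's difference by 0.2 kcal/mol (median sizes); in eight pairs out of ten the difference changes by 0.5 kcal/mol at most; a lower member is named in the gas phase in 67 pairs; in the conductor-like model of toluene that member stays lower in 53, gives way in none, and the call is too close in 14; that count includes this pair. For one more pair from the class, estimate the difference in the conductor-like model of toluene by the one in the gas phase; eight times out of ten the two lie within 0.5 kcal/mol; the lower member stays the lower in 53 of 67 pairs that can be ranked; the 0.2 kcal/mol of a difference compares with 0.7 kcal/mol for a reaction energy on its own: at least double; the counts compare one setting with the other and give no verdict on the continuum model. In this pair the difference is the same to the tenth at both settings, within the rule's 0.5 kcal/mol; and the fluoro member keeps the lower reaction energy from the gas phase to the conductor-like model of toluene.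

How often such an estimate holds was counted on some computed cases of the class; for further cases it may hold less often.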